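Let us put on the board what the forecaster could see, and what it could see nothing of. It had the two drawn reactants, the drawn product, the list of bonds that change, and the question. It had no geometry and no energy from any calculation. For our own bookkeeping, partner A is `C=C1[N-:7][N@@+:8]1(C)N`, which bears N7 and N8, and partner B is `[H][H]`, which bears Ha and Hb. In partner A a three-membered ring holds a carbon atom and two nitrogen atoms, and that ring carbon carries an exocyclic methylene group. N7 is drawn with a negative formal charge. N8 is drawn with a positive one and bears a methyl group and an amino group. In the product `C=C([NH2:7])[N:8](C)N` the ring is open and N7 has become a primary amino group. So N8-N7 breaks, Hb-Ha breaks, and N7-Hb and N7-Ha are the new bonds, both to the same nitrogen.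

How did the forecaster go on from there? The forecaster pictured an insertion of the kind a singlet nitrene makes into dihydrogen. It reasoned that stretching the ring bond would leave N7 with both a filled lone pair and an empty orbital. The forecaster thought that N7 could then give to the antibonding orbital of dihydrogen while taking from the bonding one. Such an insertion was expected to be unsymmetrical, with one hydrogen handed over well before the other. The forecaster guessed that Ha would be the closer hydrogen at the saddle point and that Hb would still stand off. On the energy, the forecaster argued that the ring would have to open in part before dihydrogen could be attacked. It reasoned that cleaving dihydrogen should be costly, and it thought that a weak ring bond and a large release of energy should keep the cost bounded. The forecaster judged that dihydrogen would be appreciably stretched and the ring bond only partly broken, so it expected a central transition state.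

Now we turn to the optimised saddle point and take the two new bonds to nitrogen one by one. The structure has N7-Hb measuring 1.32 Å at the transition state, against N7-Hb measuring 1.02 Å at the product end of the path. On this distance, the blind forecast of 1.55 Å for N7-Hb at the transition state is 0.23 Å longer than the calculated value. The other hydrogen shows N7-Ha measuring 1.75 Å. The forecast of 1.25 Å for N7-Ha is 0.50 Å shorter than the calculated value. The two bonds that break come next: we find N8-N7 measuring 1.97 Å, and Hb-Ha measuring 0.86 Å.

Lengths alone leave open how far each bond has come, and for that we need a convention: the charges are IAO charges and the bond orders are of Wiberg's kind, in the IAO basis, at B3LYP-D3(BJ)/def2-SVP. On that footing, N8-N7 stands at 61% of its change in bond order at the transition state, and Hb-Ha stands at 44% of its change in bond order. For the new bonds, N7-Hb stands at 42% of its change in bond order, and N7-Ha stands at 31% of its change in bond order. Over the whole set, on average the four forming and breaking bonds stand at 44% of their change in bond order. As to where the saddle point lies between the two ends, the blind forecast that the transition state would be central holds: this is a central transition state.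

That leaves the height of the climb, and a word on bookkeeping belongs here: what follows is electronic energy at ωB97M-V/def2-TZVP on geometries from B3LYP-D3(BJ)/def2-SVP in the gas phase wherever nothing else is named, with each barrier counted from the separated molecules. At the level of the geometry itself, the 20.5 kcal/mol of electronic energy to distort partner A, the 3.4 kcal/mol of electronic energy to distort partner B and the electronic interaction energy of -1.0 kcal/mol between them add up to the barrier of 22.9 kcal/mol in electronic energy above the separated molecules at B3LYP-D3(BJ)/def2-SVP in the gas phase. The calculation then arrives at a barrier of 29.9 kcal/mol in electronic energy above the separated molecules at ωB97M-V/def2-TZVP//B3LYP-D3(BJ)/def2-SVP in the gas phase. For this energy, the blind forecast of 30.0 kcal/mol for the barrier in electronic energy above the separated molecules at ωB97M-V/def2-TZVP//B3LYP-D3(BJ)/def2-SVP in the gas phase lies 0.1 kcal/mol over the calculated value and counts as a hit.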